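The forecaster thought at once of a hydrogen moving between two atoms that are themselves joined. The structures say as much: in `NC1=C[CH:4]=[N:7]C1O` the hydrogen H4 sits on the ring carbon C4, and in `NC1=C[C-:4]=[NH+:7]C1O` it sits on the neighbouring ring nitrogen N7, with a formal negative charge drawn on the carbon and a formal positive charge on the nitrogen. C4-H4 breaks and N7-H4 forms, and the reacting atoms make a ring of three atoms at the transition state.

What would such a passage cost? The forecaster reasoned that the hydrogen would have to cross over the middle of the carbon-nitrogen bond with poor overlap to both partners. It reasoned that the bond to be given up would be a strong one at a trigonal carbon, and that the climb should therefore lie in the range common to hydrogen migrations between adjacent heavy atoms. Where would the hydrogen stand at the top? The forecaster pictured it roughly midway between the two atoms, and it expected the hydrogen to lean somewhat toward the nitrogen. What would the transition state look like? The forecaster argued that separating charge without a surrounding medium should leave the product above the reactant, and it concluded that the transition state would therefore be late.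

The geometry has to be known before anything else. At the start, the optimised structure has C4-H4 measuring 1.10 Å at the reactant end of the path. At the saddle point the same bond appears as C4-H4 measuring 1.30 Å at the transition state. The forecast of 1.40 Å for C4-H4 was 0.10 Å too long, which counts as a hit. What of the new partner? The saddle point shows N7-H4 measuring 1.24 Å. On this distance, the forecast of 1.30 Å for N7-H4 was 0.06 Å too long, which counts as a hit. For reference, the path ends with N7-H4 measuring 1.01 Å at the product end of the path.

Lengths alone do not tell how far each bond has changed, and for that a definition is needed: bond orders are Wiberg bond orders in the IAO basis and charges are IAO charges, at B3LYP-D3(BJ)/def2-SVP. The hydrogen then carries a C4-H4 bond order of 0.45 at the transition state and an N7-H4 bond order of 0.43. The bond between the two heavy atoms comes out with a C4-N7 bond order of 1.57. Set on a scale of progress, C4-H4 stands at 52% of its change in bond order, and N7-H4 stands at 48% of its change in bond order. On average the two forming and breaking bonds stand at 50% of their change in bond order. As to where the saddle point lies along the way, the blind forecast that the transition state would be late does not hold: this is a central transition state.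

How high is the top? A convention must be fixed before any energy is named: the level is ωB97M-V/def2-TZVP//B3LYP-D3(BJ)/def2-SVP in the gas phase and the energies are given in electronic energy, unless something else is named; a barrier is counted from the minimum at the reactant end of the path. The two ends of the path are separated by a reaction energy of 31.3 kcal/mol in electronic energy between the minima at the two ends of the path at ωB97M-V/def2-TZVP//B3LYP-D3(BJ)/def2-SVP in the gas phase. Does the height depend on the functional chosen? Two other treatments come in here: the calculation yields a barrier in electronic energy above the minimum at the reactant end of the path at B3LYP-D3(BJ)/def2-SVP in the gas phase that comes to 76.2 kcal/mol. Next to it stands a barrier in electronic energy above the minimum at the reactant end of the path at M06-2X/def2-TZVP//B3LYP-D3(BJ)/def2-SVP in the gas phase that comes to 75.8 kcal/mol. The value to be judged is a barrier in electronic energy above the minimum at the reactant end of the path at ωB97M-V/def2-TZVP//B3LYP-D3(BJ)/def2-SVP in the gas phase that comes to 74.9 kcal/mol. Against that figure, the blind forecast of 72.0 kcal/mol for the barrier in electronic energy above the minimum at the reactant end of the path at ωB97M-V/def2-TZVP//B3LYP-D3(BJ)/def2-SVP in the gas phase was 2.9 kcal/mol too low.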